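Start with what you can read off the drawing. In `COCc1ccc[n:8]c1`, N8 is a ring nitrogen with two ring carbons as its neighbours. One of those two carbons is bonded to the ring carbon that carries a methoxymethyl group. In `C=C[CH2:3][Br:4]`, C3 is a methylene carbon with Br4 on one side and a vinyl group on the other. Both molecules are neutral as drawn.

The step as drawn is `COCc1ccc[n:8]c1.C=C[CH2:3][Br:4]>>C=C[CH2:3][n+:8]1cccc(COC)c1.[Br-:4]`.

The step drawn here, read from left to right, is a Menshutkin-type alkylation of an azine at nitrogen by an alkyl halide.

Look at the right of the arrow, and you see a positive charge on N8 and Br4 standing alone as an anion. What has to happen? N8-C3 forms and C3-Br4 breaks.

What would you expect from these structures alone? The forecaster reasoned that the lone pair on N8 should attack C3 while the bromide leaves, in a single stage with no intermediate. It judged that the vinyl group next to C3 should ease the barrier. It thought that the methoxymethyl group should have almost no effect on N8. The forecaster expected bromide to be a good leaving group, and it assumed that the polar medium would help the charges that develop. The forecaster argued that N8-C3 should change before C3-Br4, since the departing anion would need the incoming lone pair to drive it off. It expected the two ends of the path to lie close in energy, and it concluded that the transition state should be central.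

Now follow the calculation along the path. The level is B3LYP-D3(BJ)/ma-def2-SVP (with p functions on hydrogen) in a conductor-like polarizable continuum model of acetonitrile and the energies are given in electronic energy, unless something else is named; a barrier is counted from the complex of the two partners; the geometries were optimised in that medium too. Bond orders are Wiberg bond orders in the IAO basis.

You begin with N8-C3 and C3-Br4. At 3% of the stretch of the path in which the bonds change the electronic energy at B3LYP-D3(BJ)/ma-def2-SVP (with p functions on hydrogen) in a conductor-like polarizable continuum model of acetonitrile is 5.2 kcal/mol above the complex of the two partners, with N8-C3 at 2.71 Å (bond order 0.04), C3-Br4 at 2.10 Å (0.84).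

Where does the transition state lie? The transition state lies at 41% of the stretch of the path in which the bonds change. The blind forecast that the transition state would be central does not hold: judged by how far the bond changes have come, the transition state is early.

How high is the climb? The calculation puts it at a barrier in electronic energy above the complex of the two partners at B3LYP-D3(BJ)/ma-def2-SVP (with p functions on hydrogen) in a conductor-like polarizable continuum model of acetonitrile that comes to 11.0 kcal/mol. Beside it stands a barrier in electronic energy above the complex of the two partners at ωB97M-V/def2-TZVP//B3LYP-D3(BJ)/ma-def2-SVP (with p functions on hydrogen) in a conductor-like polarizable continuum model of acetonitrile that comes to 16.9 kcal/mol. For the height of the climb, the blind forecast of 17.0 kcal/mol for the barrier in electronic energy above the complex of the two partners at B3LYP-D3(BJ)/ma-def2-SVP (with p functions on hydrogen) in a conductor-like polarizable continuum model of acetonitrile came out 6.0 kcal/mol too high.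

Do the bonds change together or one after the other? The blind forecast that N8-C3 would change before C3-Br4 along the path has the numbers leaning against it: the bond orders put C3-Br4 ahead, though not by enough on every measure for a firm call.

And the number of stages? The forecast that the path would run in one stage holds: the path has a single stage.

Return now to N8-C3 and C3-Br4. At 77% of the stretch of the path in which the bonds change the electronic energy at B3LYP-D3(BJ)/ma-def2-SVP (with p functions on hydrogen) in a conductor-like polarizable continuum model of acetonitrile is 1.8 kcal/mol above the complex of the two partners, with N8-C3 at 1.90 Å (bond order 0.63), C3-Br4 at 2.91 Å (0.10).

At 77% of that stretch the path is not yet at its end: the energy there lies 24.6 kcal/mol above the minimum at the product end of the path. The calculation gives a reaction energy of -22.8 kcal/mol in electronic energy between the minima at the two ends of the path at B3LYP-D3(BJ)/ma-def2-SVP (with p functions on hydrogen) in a conductor-like polarizable continuum model of acetonitrile. At this level, the step runs further downhill than the forecaster expected when it put the two ends close in energy.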